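Straight off the drawing, the groups at the reacting atoms: `COc1ccc([C:3](=[O:9])[CH:8]=[C:2]=[O:7])cc1.C[CH:6]=[O:10]>>COc1ccc([C:3]2=[CH:8][C:2](=[O:7])[O:10][C@H:6](C)[O:9]2)cc1`. The step drawn here, read from left to right, is a [4+2] cycloaddition of an alpha-oxoketene with a carbonyl compound to a 1,3-dioxin-4-one.

Start with the ketene partner. C3 is a ketone carbon: it carries an aryl ring, a benzene ring with a methoxy group para to C3, and it has its double bond to O9. Its other neighbour is C8, a carbon with one hydrogen, doubly bonded to C2. C2 is the ketene carbon, doubly bonded to O7 and carrying no substituent of its own. That makes the chain O9, C3, C8, C2 the four-atom unit.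

The other partner is acetaldehyde. C6 carries a methyl group and one hydrogen and is doubly bonded to O10, and this pair of atoms is the two-atom unit.

Now the changes, as drawn. Two bonds form, both between the two molecules: O9-C6 is one new bond, C2-O10 the other. Inside the ketene partner, O9-C3 drops to a single bond, C8-C2 drops to a single bond, and C3-C8 rises to a double bond. In the aldehyde, C6-O10 drops to a single bond. C2-O7 is drawn as a double bond on both sides of the arrow. Nothing leaves; every atom of both molecules ends up in the one product.

What's new in the product is a six-membered ring holding two oxygens. It runs O9, C3, C8, C2, O10, C6, and C6 now bears both ring oxygens, the methyl group and its hydrogen, as a stereocentre drawn in one configuration.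

Counted from the complex of the two partners: electronic energies, gas phase, geometries from B3LYP-D3(BJ)/def2-SVP throughout. At B3LYP-D3(BJ)/def2-SVP the saddle point lies 2.6 kcal/mol below the separated molecules and above the complex to which they first bind, 7.6 kcal/mol below them: the barriers here count from that complex. The depth of the complex is no sharp number here: in a double-zeta basis close partners borrow each other's basis functions, and that lowers both the complex and the transition state by a few kcal/mol against the separated molecules. Between B3LYP-D3(BJ)/def2-SVP and ωB97M-V/def2-TZVP this step's barrier moves by +3.4 kcal/mol: from 5.0 kcal/mol to 8.4 kcal/mol. Eight of ten of the 248 steps of its class computed alike show a move between +2.1 kcal/mol and +3.8 kcal/mol, with a median of +3.2 kcal/mol: this step lies inside that span. For a next step of this class computed alike: add the class's median to the barrier at B3LYP-D3(BJ)/def2-SVP and allow for 1.1 kcal/mol: in eight of ten or more of these steps the sum lay that near the barrier at ωB97M-V/def2-TZVP. For this step too the sum came within the allowance: 8.2 kcal/mol, 0.2 kcal/mol from its barrier at ωB97M-V/def2-TZVP; with nothing added the two barriers lie 3.4 kcal/mol apart; this step is one of the 248 steps counted.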